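What is the barrier of the step below in two kinds of calculation, where does it stand among the steps of its class, and what is to be allowed for on a next step of that class?

The step as drawn is `C[SiH:1](C)[CH2:7][C:8](C1CC1)=[O:5]>>C[SiH:1](C)[O:5][C:8](C1CC1)=[CH2:7]`, and on its left side Si1 carries two methyl groups and one hydrogen, with its fourth bond going to the methylene carbon C7. C7 has two hydrogens and links Si1 to the carbonyl carbon C8. C8 carries the double bond to O5 and a cyclopropyl group, a three-membered ring of carbon atoms. O5 is bonded to C8 alone. The reactant is thus a cyclopropyl ketone with a dimethylsilyl group on the carbon next to the carbonyl. Both molecules are neutral and carry no formal charges. The step drawn here, read from left to right, is a 1,3-shift of a silyl group from carbon to oxygen.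

Four atoms take part in the change: Si1, C7, C8 and O5. Si1-O5 forms and Si1-C7 breaks. C7-C8 rises to a double bond, and C8-O5 drops to a single bond. Si1 keeps its two methyl groups and its hydrogen, and it still has four neighbours, with O5 in the place of C7. C7 keeps its two hydrogens. The cyclopropyl group stays on C8 with its ring intact. The product is a silyl enol ether: C7 is now a terminal methylene group double-bonded to C8, and O5 is the bridge between C8 and Si1.

The geometries come from B3LYP-D3(BJ)/def2-SVP; the barriers, electronic energies in the gas phase, count from the reactant at its lowest located minimum. Between M06-2X/def2-TZVP and ωB97M-V/def2-TZVP this step's barrier moves by -0.7 kcal/mol: from 30.4 kcal/mol to 29.7 kcal/mol. That move has a median of -0.6 kcal/mol in its class (118 steps computed alike) and runs from -0.9 kcal/mol to -0.4 kcal/mol in eight of ten: this step lies inside that span. The barrier at M06-2X/def2-TZVP with the class's median added came within 0.3 kcal/mol of the barrier at ωB97M-V/def2-TZVP in eight of ten or more of these steps: allow for as much on a next step of the class. For this step the sum is 29.8 kcal/mol and the barrier at ωB97M-V/def2-TZVP 29.7 kcal/mol: 0.1 kcal/mol apart, within the allowance; with nothing added the two barriers lie 0.7 kcal/mol apart; this step is one of the 118 steps counted.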